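`Fc1ccc([N:7]=[N+:8]=[N-:9])cc1.CO[C:4]#[CH:6]`

Two bonds have to be made in this step, N7-C4 and N9-C6, and the reaction as drawn is `Fc1ccc([N:7]=[N+:8]=[N-:9])cc1.CO[C:4]#[CH:6]>>CO[c:4]1[n:7](-c2ccc(F)cc2)[n:8][n:9][cH:6]1`. As drawn, from left to right, this step is a 1,3-dipolar cycloaddition of an azide to an alkyne. The azide `[N-:9]=[N+:8]=[N:7]c1ccc(F)cc1` carries the fluorinated benzene ring on N7, and N9 is the terminal nitrogen of its chain. The alkyne `[CH:6]#[C:4]OC` carries the methoxy group on C4 and its hydrogen on C6. N7 is therefore joined to the carbon that bears oxygen, and N9 to the carbon that bears hydrogen. N8 stands between N7 and N9 and takes up no link to carbon. As drawn, N8 has the formal positive charge and N9 the formal negative charge; the product `COc1cnnn1-c1ccc(F)cc1` shows neither charge. That product holds a five-membered ring of three nitrogen atoms and two carbon atoms, with the fluorinated benzene ring and the methoxy group on neighbouring ring atoms.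

The new links are also not the whole of the drawn change. C4-C6 is a triple bond in the alkyne and a ring bond in the product. N7-N8 and N8-N9 are both drawn as double bonds in the azide and as ring bonds in the product.

What the drawing leaves open is the height of the barrier and the place of the transition state. For the energies that enter below, unless something else is named, an energy here is an electronic energy at B3LYP-D3(BJ)/def2-SVP in the gas phase and a barrier is counted from the complex of the two partners. For the bonds, bond orders are Wiberg bond orders in the IAO basis. Along the path the bonds change in one stage.

Where does the transition state lie? 29% of the stretch of the path in which the bonds change lies before the transition state. In the calculation, the climb to it comes out as a 19.3 kcal/mol barrier above the complex of the two partners, in electronic energy at B3LYP-D3(BJ)/def2-SVP in the gas phase. Beside it stands a 23.6 kcal/mol barrier above the complex of the two partners, in electronic energy at ωB97M-V/def2-TZVP//B3LYP-D3(BJ)/def2-SVP in the gas phase. At the saddle point, the atoms to look at are N7 and C4, and N9 and C6: 29% of the way along the stretch of the path in which the bonds change, the electronic energy at B3LYP-D3(BJ)/def2-SVP in the gas phase lies 19.3 kcal/mol above the complex of the two partners; N7-C4 measures 2.18 Å (bond order 0.25), N9-C6 measures 2.21 Å (0.28).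

How far have the two forming bonds come at the transition state? Early or late is judged here by the bond orders: on average the two forming bonds have come 21% of their way at the transition state (early under 40%, late over 60%), which makes it early; the place on the way, in per cent of the stretch, is a second measure.

Then the same atoms, N7 and C4, N9 and C6, come up again on the far side of the saddle point: 76% of the way along the stretch of the path in which the bonds change, the electronic energy at B3LYP-D3(BJ)/def2-SVP in the gas phase lies 24.0 kcal/mol below the complex of the two partners; N7-C4 measures 1.71 Å (bond order 0.86), N9-C6 measures 1.61 Å (1.01). The point at 76% of that stretch is not the path's end: its energy stands 46.5 kcal/mol above the minimum at the product end of the path. For the step from end to end, the calculation gives a reaction energy of -70.5 kcal/mol between the minima at the two ends of the path, in electronic energy at B3LYP-D3(BJ)/def2-SVP in the gas phase.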